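The trifluoroacetyl member is drawn as `C/[N:2]=[N+:3](\C)[N-:5]C(=O)C(F)(F)F.C[Se][CH:1]=[CH2:6]>>C[Se][C@H:1]1[N:2](C)[N:3](C)[N:5](C(=O)C(F)(F)F)[CH2:6]1`, and the methoxycarbonyl member as `COC(=O)[N-:5]/[N+:3](C)=[N:2]/C.C[Se][CH:1]=[CH2:6]>>COC(=O)[N:5]1[N:3](C)[N:2](C)[C@@H:1]([Se]C)[CH2:6]1`. The pair shown is made of two reactions of a single class: from left to right as drawn, a 1,3-dipolar cycloaddition of an azimine to an alkene each time.

Both members share one alkene and one chain of three nitrogen atoms. The alkene carries a methylseleno group on C1, and C6 is its methylene end. In the chain, N2 is joined by a double bond to N3, which holds the formal positive charge, and N5, at the other end, holds the formal negative charge; N2 and N3 each bear a methyl group. These two molecules make up the left-hand side of each reaction. The right-hand side of each is a single molecule, a five-membered ring of three nitrogen atoms and two carbon atoms. Two bonds form, the same in both members: N2-C1 and N5-C6. They tie the two ends of the chain to the two carbons of the alkene. N2-N3 drops to a single bond, C1-C6 drops to a single bond, and the two formal charges are gone. The changed group stands on N5: a trifluoroacetyl group in the trifluoroacetyl member, a methoxycarbonyl group in the methoxycarbonyl member. N5 is an atom whose bonds change, and the group sits directly on it on both sides: on the chain end at the left, on the ring nitrogen between N3 and C6 at the right. Both groups join N5 through a carbonyl carbon; the part that differs, a trifluoromethyl group or a methoxy group, stands on that carbon, one atom off N5.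

Either member's reaction energy is a difference between the separate, relaxed molecules of the two sides: right-hand side less left-hand side; only the kind of energy changes; level and medium stay B3LYP-D3(BJ)/def2-SVP and the gas phase; which member has the lower, that is the more negative, reaction energy is said only for differences above 1.0 kcal/mol; reactants and products keep the structures optimised at B3LYP-D3(BJ)/def2-SVP, where their harmonic frequencies are computed as well; each free energy is that of ideal gases at 1 atm and 298.15 K; a product that is one molecule has less free motion than the two reactants had, and only the free energy counts that loss of entropy. In electronic energy the reaction energy of the trifluoroacetyl member is -42.9 kcal/mol and that of the methoxycarbonyl member -46.5 kcal/mol: a difference of 3.6 kcal/mol, and the methoxycarbonyl member lies lower. The trifluoroacetyl member's reaction energy in free energy amounts to -25.1 kcal/mol, the methoxycarbonyl member's to -29.3 kcal/mol: a difference of 4.2 kcal/mol, and the methoxycarbonyl member lies lower. Run the methoxycarbonyl member's reaction forwards and the trifluoroacetyl member's backwards, on paper: the energy of that exchange is the methoxycarbonyl member's reaction energy less the trifluoroacetyl member's. On going from electronic energy to free energy the reaction energy of the trifluoroacetyl member shifts by +17.8 kcal/mol, the one of the methoxycarbonyl member by +17.2 kcal/mol; the difference reads -3.6 kcal/mol in electronic energy and -4.2 kcal/mol in free energy and so changes by 0.6 kcal/mol. The count for this class covers 289 pairs built from 214 reactions: the median shift of a reaction energy is 19.2 kcal/mol in size, the median change of a difference 0.6 kcal/mol; eight in ten differences change by 1.0 kcal/mol or less; 224 pairs can be ranked in electronic energy, and in free energy the ranking is unchanged in 208, reversed in none and lost, as too close, in 16; that count includes this pair. If a further pair from the class is to be judged, the difference in electronic energy serves as the estimate in free energy, to within 1.0 kcal/mol eight times out of ten; in 208 of the 224 ranked pairs the lower member stays the same; single reaction energies are shifted at least twice as much, 19.2 kcal/mol against 0.6 kcal/mol in the median; agreement between the two settings is counted; the accuracy of the harmonic treatment is a separate matter. In this pair the difference changes by 0.6 kcal/mol, within the rule's 1.0 kcal/mol; in electronic energy as in free energy, the lower reaction energy belongs to the methoxycarbonyl member.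

How often such an estimate holds was counted on some computed cases of the class; for further cases it may hold less often.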